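`C[N+:2]([B-:3](F)(F)[CH2:7][C:4](c1c(F)c(F)c(F)c(F)c1F)=[CH2:6])=[CH2:8]`

One group is changed and nothing else: C4 bears a pentafluorophenyl group in one reaction and a 3-cyanophenyl group in the other. The pentafluorophenyl member is drawn as `C[N+:2]([B-:3](F)(F)[CH2:7][C:4](c1c(F)c(F)c(F)c(F)c1F)=[CH2:6])=[CH2:8]>>C[N:2]([B:3](F)F)[CH2:8][CH2:6][C:4](c1c(F)c(F)c(F)c(F)c1F)=[CH2:7]`, and the 3-cyanophenyl member as `C[N+:2]([B-:3](F)(F)[CH2:7][C:4](c1cccc(C#N)c1)=[CH2:6])=[CH2:8]>>C[N:2]([B:3](F)F)[CH2:8][CH2:6][C:4](c1cccc(C#N)c1)=[CH2:7]`.

What has to be known about that position? The labels must be read with care. C4 is bonded to C6 and C7, and it keeps both of these neighbours through the step. C6-C8 forms at one of them and C7-B3 breaks at the other. C4-C6 drops to a single bond, C4-C7 rises to a double bond, and N2-C8 drops to a single bond. The varied group therefore sits on an atom that neither gains nor loses a neighbour, right next to two atoms that do.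

Three questions stay open. Does exchanging the group alter the barrier at all? If it does, does any trace of the exchange appear at the breaking bond, at the forming bond, or at both? And does the step end at a different energy?

The terms of the comparison come first: unless something else is named, barriers are counted from the reactant at its lowest located minimum and given in electronic energy, in the gas phase, at ωB97M-V/def2-TZVP//B3LYP-D3(BJ)/def2-SVP. In the calculation, going from the 3-cyanophenyl member to the pentafluorophenyl member raises the barrier in electronic energy above the reactant at its lowest located minimum at ωB97M-V/def2-TZVP//B3LYP-D3(BJ)/def2-SVP in the gas phase by 2.0 kcal/mol, from 18.0 kcal/mol to 20.0 kcal/mol.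

A sceptic now has to inspect each saddle point, bond by bond. The bond orders are of Wiberg's kind, in the IAO basis, at B3LYP-D3(BJ)/def2-SVP. In each member the reacting atoms form a ring of six atoms, in a boat shape.

Take the bond to boron now. C7-B3 is the bond that has to break, and its length at each saddle point is the number needed here: C7-B3 at the transition state of the 3-cyanophenyl member, 1.86 Å, is shorter than that bond at the transition state of the pentafluorophenyl member, 1.90 Å.

What about the forming bond at C6, the other atom joined to C4, and the overall progress of the two bonds? Here the calculation states that the two members are about the same in the C6-C8 distance and the mean share of their change in bond order that the two forming and breaking bonds have made, all at the transition state.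

How evenly do the two bonds change in each member? On that question, the synchronicity at the transition state of the pentafluorophenyl member, 0.92, is larger than that at the transition state of the 3-cyanophenyl member, 0.86. And where on the path does each saddle point stand? The computed answer is that the transition state is central in both members.

That leaves the end of the step, the drawn product with its neutral boron and its new double bond at C4. For the energy of that end, the reaction energy in electronic energy between the reactant and the product, each at its lowest located minimum at ωB97M-V/def2-TZVP//B3LYP-D3(BJ)/def2-SVP in the gas phase for the 3-cyanophenyl member, -23.8 kcal/mol, and that for the pentafluorophenyl member, -22.9 kcal/mol, are about the same.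

One check remains: how do the barriers look with the energies taken from the method that produced the geometries? There, the barrier in electronic energy above the reactant at its lowest located minimum at B3LYP-D3(BJ)/def2-SVP in the gas phase for the pentafluorophenyl member, 15.4 kcal/mol, is higher than that for the 3-cyanophenyl member, 13.6 kcal/mol.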